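`N#C[C:8]1=[C:1](c2ccccc2F)[O:7][C:5](=[O:10])[C:4]1=[O:2]`

Start with what sits where. The starting material is a five-membered ring holding one oxygen and four carbons. C4 and C5 are neighbouring carbonyl carbons, with O2 on C4 and O10 on C5. C5 is also bonded to the ring oxygen O7, and O7 is bonded to C1. C1 carries a phenyl ring with a fluorine on it. C8 sits between C1 and C4 and carries a cyano group, and C8 and C1 share the ring double bond. The step as drawn is `N#C[C:8]1=[C:1](c2ccccc2F)[O:7][C:5](=[O:10])[C:4]1=[O:2]>>N#C[C:8]([C:1](c1ccccc1F)=[O:7])=[C:4]=[O:2].[C-:5]#[O+:10]`. The step drawn here, read from left to right, is a loss of carbon monoxide from a furan-2,3-dione to an alpha-oxoketene. Two bonds break, O7-C5 and C5-C4, and C5 leaves with O10. In the remaining chain, O7-C1 rises to a double bond, C8-C1 drops to a single bond and C4-C8 rises to a double bond, while in the departing carbon monoxide C5-O10 rises to a triple bond.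

From the structures, the forecaster reasoned that a bond between two carbonyl carbons would be weak. It thought the cyano group would pull density out of the ring and push C4 toward a ketene. It expected the ester-type bond O7-C5 to be firmer and to have some double-bond character. So C5-C4 should stretch first and well ahead of O7-C5. The forecaster pictured a ring opening in which O7-C5 would release only then. It concluded that the path would run in two stages through one saddle. The forecaster judged that carbon monoxide and the conjugated ketene would offset the loss of the two sigma bonds. It concluded that the transition state would sit near the middle of the path. The forecaster inferred a barrier height from the gentle heating that such a step should need.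

Now for the calculation. Energies are given in electronic energy at B3LYP-D3(BJ)/def2-SVP in the gas phase and a barrier is counted from the minimum at the reactant end of the path, unless something else is named. Throughout, bond orders are Wiberg bond orders in the IAO basis.

O7-C5 and C5-C4 are the bonds to watch on the climb: 24% into the stretch of the path in which the bonds change, the electronic energy at B3LYP-D3(BJ)/def2-SVP in the gas phase stands at 21.7 kcal/mol above the minimum at the reactant end of the path; O7-C5 is 1.85 Å long (bond order 0.47), C5-C4 is 1.73 Å long (0.72). Do these two bonds go one after the other? The blind forecast that C5-C4 would change before O7-C5 along the path does not hold: along the path C5-C4 lags behind O7-C5. O7-C5 has made half of its change by 24% of the stretch of the path in which the bonds change, and C5-C4 has made half of its change by 44% of that stretch.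

Where does the transition state lie? 54% of that stretch lies before the transition state. There the atoms to look at are still C5, O7 and C4: 54% into the stretch of the path in which the bonds change, the electronic energy at B3LYP-D3(BJ)/def2-SVP in the gas phase stands at 30.2 kcal/mol above the minimum at the reactant end of the path; O7-C5 is 2.17 Å long (bond order 0.18), C5-C4 is 2.14 Å long (0.31). As for its place on the way, the blind forecast that the transition state would be central does not hold: early or late is judged here by the bond orders: on average the two breaking bonds have come 73% of their way at the transition state (early under 40%, late over 60%), which makes it late; the place on the way, in per cent of the stretch, is a second measure. The blind forecast that the path would run in two stages does not hold: the path has a single stage.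

At 54% of the stretch of the path in which the bonds change, the path is not yet at its end: the energy there lies 8.5 kcal/mol above the minimum at the product end of the path. The calculation puts the step at a reaction energy of 21.7 kcal/mol in electronic energy between the minima at the two ends of the path at B3LYP-D3(BJ)/def2-SVP in the gas phase. At this level the step is further uphill than implied by the forecaster's guess that the products would offset the two lost sigma bonds.

How high is the climb? A second level gives a 27.3 kcal/mol barrier in electronic energy above the minimum at the reactant end of the path at ωB97M-V/def2-TZVP//B3LYP-D3(BJ)/def2-SVP in the gas phase. The level of the geometry gives a 30.2 kcal/mol barrier in electronic energy above the minimum at the reactant end of the path at B3LYP-D3(BJ)/def2-SVP in the gas phase. The blind forecast of 32.0 kcal/mol for the barrier in electronic energy above the minimum at the reactant end of the path at B3LYP-D3(BJ)/def2-SVP in the gas phase proved 1.8 kcal/mol too high, which counts as a hit. On the same geometries the more reliable ωB97M-V/def2-TZVP gives this step a reaction energy of +13.0 kcal/mol.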